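Question: what changes between the two sides of the step `C[S@@:4](=[O:2])[CH2:1][CH:5]1CCCC1>>C[S:4][OH:2].C1CC[C:5](=[CH2:1])C1`, and what margin does the calculation leave for a further step? As drawn, from left to right, this step is a sulfoxide syn elimination. In the reactant, S4 bears a methyl group, a doubly bonded O2 and the methylene carbon C1, and S4 is a stereocentre as drawn. C1 links S4 to C5, a member of a saturated five-membered carbon ring, and C5 carries H5. This single molecule is a sulfoxide. The product side holds two molecules. One is methanesulfenic acid, in which S4 bears the methyl group and a single bond to O2. The other is methylenecyclopentane. H5 passes from C5 to O2: H5-O2 is new and H5-C5 is gone. C1-S4 breaks, and C5-C1 rises to a double bond, with C1 as the terminal methylene carbon. Only the level of the energy changes: the geometries are those of B3LYP-D3(BJ)/def2-SVP; a reaction energy is the difference between the separate, relaxed molecules of the two sides; the comparison is of electronic energies in the gas phase. For this step the calculation gives a reaction energy of 9.3 kcal/mol at B3LYP-D3(BJ)/def2-SVP and of 16.8 kcal/mol at ωB97M-V/def2-TZVP: the reaction energy shifts by +7.5 kcal/mol. For this class (87 counted steps), the same change of level shifts the reaction energy by +6.2 kcal/mol in the median, by +4.6 kcal/mol to +7.3 kcal/mol in eight of ten; among those counted, this step lies over that span. On a further step of the class, add 6.2 kcal/mol to the value at B3LYP-D3(BJ)/def2-SVP, and the result estimates its reaction energy at ωB97M-V/def2-TZVP, give or take 1.6 kcal/mol (how far the span above reaches from its median); such a margin covers the move from one level to the other and says nothing of the error left at the second. For this step the rule yields 9.3 kcal/mol plus 6.2 kcal/mol, that is 15.5 kcal/mol, where ωB97M-V/def2-TZVP gives 16.8 kcal/mol; 1.3 kcal/mol apart, inside the margin; a step beyond the span's end nearer the median can still lie inside the margin, which is the span's longer side.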